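`O=[C:6]1[CH2:9][CH:1]=[CH:5][C@@H:2](c2ccccc2Cl)[O:4]1`

The bonds that have to be broken are C9-C6 and C2-O4, and the bonds that change their order are C9-C1, C5-C2, O4-C6 and C1-C5, in the reaction `O=[C:6]1[CH2:9][CH:1]=[CH:5][C@@H:2](c2ccccc2Cl)[O:4]1>>O=[C:6]=[O:4].Clc1ccccc1/[CH:2]=[CH:5]\[CH:1]=[CH2:9]`. The step drawn here, read from left to right, is a retro-hetero-Diels-Alder loss of carbon dioxide from a 3,6-dihydro-2-pyranone to a diene. The reactant is a cyclic ester whose six-membered ring runs through C6, C9, C1, C5, C2 and O4. C6 is the carbonyl carbon: it bears an exocyclic oxygen that carries no label, and it has single bonds to the ring oxygen O4 and to C9. C9 is a methylene group standing between C6 and C1. C1 and C5 are the two carbons of the ring's double bond, each with one hydrogen. C2 is the stereocentre of the molecule: it is bonded to C5 and O4 and bears one hydrogen and a phenyl ring with a chlorine in the ortho position. That aryl group is the only substituent on the ring besides the carbonyl oxygen. C6 and O4 are neighbours in the ring, and the two bonds to be broken are those that tie this pair to C9 and to C2. C9-C1 rises to a double bond, C5-C2 rises to a double bond, and C1-C5 drops to a single bond, while O4-C6 rises to a double bond. The ring is gone: C6 now stands in `O=C=O` with two double bonds to oxygen, and C9, C1, C5 and C2 form the open chain of `[CH2:9]=[CH:1]/[CH:5]=[CH:2]\c1ccccc1Cl`, with C9 as a terminal methylene, C2 bearing one hydrogen and the aryl ring, and the C5-C2 double bond drawn Z. Both barriers are electronic energies in the gas phase, counted from the reactant at its lowest located minimum, on geometries from B3LYP-D3(BJ)/def2-SVP. 41.1 kcal/mol at B3LYP-D3(BJ)/def2-SVP, 38.4 kcal/mol at B3LYP-D3(BJ)/def2-TZVP: this step's barrier moves by -2.7 kcal/mol between the two. That move has a median of -2.9 kcal/mol in its class (476 steps computed alike) and runs from -3.5 kcal/mol to -2.3 kcal/mol in eight of ten: this step lies inside that span. A next step of this class computed alike: its barrier at B3LYP-D3(BJ)/def2-SVP plus the class's median, give or take 0.6 kcal/mol, is what to expect at B3LYP-D3(BJ)/def2-TZVP: it held in eight of ten or more of these steps. Held against this step: the sum, 38.2 kcal/mol, lies 0.2 kcal/mol from the barrier at B3LYP-D3(BJ)/def2-TZVP, 38.4 kcal/mol: inside the allowance. This step's barrier is better taken from ωB97M-V/def2-TZVP, which on the same geometries gives 48.8 kcal/mol.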